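`O=[c:8]1[o:3][c:4](-c2ccc(Cl)cc2)[n:1][s:7]1>>O=[C:8]=[O:3].Clc1ccc([C:4]#[N+:1][S-:7])cc1`

`O=[c:8]1[o:3][c:4](C2CCC2)[n:1][s:7]1>>O=[C:8]=[O:3].C1CC([C:4]#[N+:1][S-:7])C1`

Read from left to right, both reactions drawn here are of one class: each is a loss of carbon dioxide from a 1,3,4-oxathiazol-2-one to a nitrile sulfide.

The single change between the two structures is the group on C4: a 4-chlorophenyl ring in the 4-chlorophenyl member and a saturated four-membered ring in the cyclobutyl member. In the 4-chlorophenyl member, C4 is bonded to a carbon of the benzene ring, and chlorine stands opposite that attachment. In the cyclobutyl member, C4 is bonded to a ring carbon of the cyclobutyl group. Each reactant is a five-membered ring of S7, C8, O3, C4 and N1, with a carbonyl oxygen outside the ring on C8. In both reactions, two ring bonds break, C4-O3 and S7-C8, and no new bond forms between atoms that were unconnected. C8-O3 rises to a double bond, and C4-N1 rises to a triple bond. The varied group sits directly on C4, an atom that loses a bond in the reaction; C8 and S7 each stand two bonds from C4. The products are carbon dioxide, built from C8, O3 and the carbonyl oxygen, and a nitrile sulfide, a chain of C4, N1 and S7 drawn with a positive formal charge on N1 and a negative one on S7. The varied group remains on C4.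

No structure is optimised anew for the other kind of energy: geometries and harmonic frequencies are those of B3LYP-D3(BJ)/def2-SVP; the numbers compared are barriers at B3LYP-D3(BJ)/def2-SVP in the gas phase; the two barriers have the same kind of zero: the reactant at its lowest located minimum; at 1.0 kcal/mol or less a gap counts as too close to call; a free energy here means 298.15 K and an ideal gas at 1 atm for every molecule.

In electronic energy the calculation gives 34.2 kcal/mol for the 4-chlorophenyl member and 33.0 kcal/mol for the cyclobutyl member; between the two lies a gap of 1.2 kcal/mol, the cyclobutyl member being the lower.

In free energy one finds a barrier of 30.9 kcal/mol for the 4-chlorophenyl member and of 29.5 kcal/mol for the cyclobutyl member: the two lie 1.4 kcal/mol apart, and the cyclobutyl member has the lower barrier.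

From electronic energy to free energy the 4-chlorophenyl member's barrier moves by -3.3 kcal/mol and the cyclobutyl member's by -3.5 kcal/mol; the cyclobutyl member's barrier less the 4-chlorophenyl member's makes a gap of -1.2 kcal/mol before the change and of -1.4 kcal/mol after, a move of 0.2 kcal/mol.

With 189 pairs of 157 reactions of this class counted, a gap moves by 0.2 kcal/mol in the median where a barrier moves by 3.3 kcal/mol (sizes alone), and by 0.5 kcal/mol or less in eight pairs of ten; counted over the 73 pairs whose gap is called in electronic energy: the same order in free energy in 64, the other order in none, too close to call in 9; this pair is among those counted.

Turning to a further pair of the class, the gap in free energy is estimated as the gap in electronic energy, plus or minus 0.5 kcal/mol in eight cases of ten; against a gap's 0.2 kcal/mol, a barrier's own median move is 3.3 kcal/mol: twice as much or more; what is counted is what the change of the kind of energy does to a pair's gap, not the error of the harmonic treatment.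

For this pair the gap's move is 0.2 kcal/mol: within the 0.5 kcal/mol that covers eight cases of ten; and the order stands: the lower barrier is the cyclobutyl member's in electronic energy and in free energy.

How often such an estimate holds was counted on some computed cases of the class; for further cases it may hold less often.

The electronic barriers are better taken from ωB97M-V/def2-TZVP, which on the same geometries gives 42.0 kcal/mol for the 4-chlorophenyl member and 39.1 kcal/mol for the cyclobutyl member.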